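Start with the drawing. `CCC(=O)[C:9]1=[CH:4][CH2:7][C:1](=[O:8])[C@H:3]1C` is a five-membered ring. C1 is the ring carbonyl carbon, double-bonded to O8, and it sits between two saturated carbons. On one side is C7, a methylene with two hydrogens and no substituent. On the other side is C3, which carries one hydrogen and a methyl group. C3 is joined to C9, which bears the acyl group, and C9 is double-bonded to C4, a ring carbon with one hydrogen that closes the ring through C7. The other starting structure, `CCC(=O)[C:9]1=[CH:4][CH2:7][C:1](=[O:8])[C@@H:3]1C`, has the same connections and differs only in the configuration drawn at C3. The two are mirror images, and either enantiomer can take either of the paths below.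

Both structures lose carbon monoxide. The E-alkene step is `CCC(=O)[C:9]1=[CH:4][CH2:7][C:1](=[O:8])[C@H:3]1C>>CCC(=O)/[C:9]([CH:4]=[CH2:7])=[CH:3]/C.[C-:1]#[O+:8]`, and the Z-alkene step is `CCC(=O)[C:9]1=[CH:4][CH2:7][C:1](=[O:8])[C@@H:3]1C>>CCC(=O)/[C:9]([CH:4]=[CH2:7])=[CH:3]\C.[C-:1]#[O+:8]`. The same two bonds break in each, C7-C1 and C3-C1, and C1 leaves with O8. C1-O8 rises to a triple bond, and in the four carbons left behind, C7-C4 rises to a double bond, C9-C3 rises to a double bond, and C4-C9 drops to a single bond. That gives a diene with the acyl group still on C9. The fork lies only in the new alkene at C9-C3. Its methyl group stands on the same side as the acyl group in the Z-alkene, `C=C/C(=C/C)C(=O)CC`, and on the same side as the vinyl group in the E-alkene, `C=C/C(=C\C)C(=O)CC`.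

From the structures one would expect the whole question to be which way the methyl group on C3 swings as C3-C1 lengthens. The forecaster reasoned that the Z-alkene path would turn the methyl outward, away from the departing carbon monoxide and the hydrogens on C4 and C7. The forecaster reasoned that the E-alkene path would turn it inward, through the interior of the forming diene, but mistakenly had it pass the hydrogen on C4, which points outward; the hydrogen it would pass is the inner one on C7. That inward passage was expected to come while the ring was still partly closed. The outward turn would bring the methyl toward the acyl group on C9, but the forecaster argued that the acyl group could twist about its single bond. The forecaster thought that the inward contact could not be relieved at the transition state. The forecaster expected that the Z-alkene path would have the lower barrier by a clear margin.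

Now energies. Barriers are counted from the reactant at its lowest located minimum; unless something else is named they are given in electronic energy, in the gas phase, at ωB97M-V/def2-TZVP//B3LYP-D3(BJ)/def2-SVP. The two barriers themselves: the blind forecast that the Z-alkene path would have the lower barrier holds: the barrier in electronic energy above the reactant at its lowest located minimum at ωB97M-V/def2-TZVP//B3LYP-D3(BJ)/def2-SVP in the gas phase on the E-alkene path, 57.2 kcal/mol, is higher than that on the Z-alkene path, 55.1 kcal/mol. The blind forecast of 4.0 kcal/mol for the gap by which the Z-alkene path would lie below the other, both barriers taken in electronic energy above the reactant at its lowest located minimum at ωB97M-V/def2-TZVP//B3LYP-D3(BJ)/def2-SVP in the gas phase, came out 1.9 kcal/mol too large, which counts as a hit. The Z-alkene path is favoured over the E-alkene path, of the paths computed, and the barrier in electronic energy above the reactant at its lowest located minimum at ωB97M-V/def2-TZVP//B3LYP-D3(BJ)/def2-SVP in the gas phase of the E-alkene path lies 2.1 kcal/mol above that of the Z-alkene path.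

Next, the transition states. Charges are IAO charges and bond orders are Wiberg bond orders in the IAO basis, at B3LYP-D3(BJ)/def2-SVP. The transition state is central in both paths, and the two paths are about the same in the mean share of their change in bond order that the two breaking bonds have made, the charge on C7, the charge on C3 and the charge on C1, all at the transition state. Where they differ is the balance between the two breaking bonds: the synchronicity at the Z-alkene transition state, 0.91, is larger than that at the E-alkene transition state, 0.71. At the E-alkene transition state, C7-C1 is further along than C3-C1.

Then the energy of the whole step: the reaction energy in electronic energy between the separate, relaxed molecules of the two sides at ωB97M-V/def2-TZVP//B3LYP-D3(BJ)/def2-SVP in the gas phase on the E-alkene path, 27.3 kcal/mol, is lower than that on the Z-alkene path, 28.9 kcal/mol. One more pair of barriers: the barrier in electronic energy above the reactant at its lowest located minimum at B3LYP-D3(BJ)/def2-SVP in the gas phase on the Z-alkene path, 52.4 kcal/mol, is lower than that on the E-alkene path, 54.4 kcal/mol.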